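`[H]/N=C\C(O)(O)[C-:8]=[NH2+:6].[H][H]`

Look at what has to happen here: C8-Ha and C8-Hb form, Ha-Hb breaks, and C8-N6 drops to a single bond. Where do the two hydrogen atoms of `[H][H]` end up? Both land on C8, the carbon that carries the negative formal charge in `[H]/N=C\C(O)(O)[C-:8]=[NH2+:6]` and is bonded to the positively charged N6. What comes out is `[H]/N=C\C(O)(O)[CH2:8][NH2:6]`, with C8 now a methylene group attached to an amino group on N6. The two hydroxy groups and the other carbon-nitrogen double bond stand unchanged as drawn.

The saddle point of this step and the minima on both sides were optimised at B3LYP-D3(BJ)/def2-SVP in gas phase, and every other level here is a single point on those structures. At the saddle point, three of the four named atoms form a ring, and a bond that changes lies outside it.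

You have two questions now. How high is the barrier, and how far does that number differ from level to level? First, the convention: the level is B3LYP-D3(BJ)/def2-SVP in the gas phase and the energies are given in electronic energy, unless something else is named; a barrier is counted from the separated molecules. Where do you start? With the level of the optimisation. The calculation gives a barrier in electronic energy above the separated molecules at B3LYP-D3(BJ)/def2-SVP in the gas phase that comes to 17.0 kcal/mol.

Which single point comes next? Take the one that keeps the basis set. Here you find a barrier in electronic energy above the separated molecules at B3LYP/def2-SVP//B3LYP-D3(BJ)/def2-SVP in the gas phase that comes to 19.3 kcal/mol. Going from B3LYP-D3(BJ)/def2-SVP to B3LYP/def2-SVP//B3LYP-D3(BJ)/def2-SVP, in electronic energy in the gas phase, raises the barrier, counted from the separated molecules, by 2.3 kcal/mol.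

Two levels remain, and they share a basis set of their own. What does the first of them give? The computed value is a barrier in electronic energy above the separated molecules at M06-2X/def2-TZVP//B3LYP-D3(BJ)/def2-SVP in the gas phase that comes to 24.3 kcal/mol. Going from B3LYP-D3(BJ)/def2-SVP to M06-2X/def2-TZVP//B3LYP-D3(BJ)/def2-SVP, in electronic energy in the gas phase, raises the barrier, counted from the separated molecules, by 7.3 kcal/mol.

And the second? A single point on the same structures yields a barrier in electronic energy above the separated molecules at ωB97M-V/def2-TZVP//B3LYP-D3(BJ)/def2-SVP in the gas phase that comes to 23.4 kcal/mol. Going from B3LYP-D3(BJ)/def2-SVP to ωB97M-V/def2-TZVP//B3LYP-D3(BJ)/def2-SVP, in electronic energy in the gas phase, raises the barrier, counted from the separated molecules, by 6.5 kcal/mol.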